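The forecaster thought of the formyl group straight away on seeing the two structures. The step as drawn is `Br[C:1]([CH:3]=[CH2:5])=[CH2:8].C/[CH:4]=[CH:2]/C=O>>C[C@H:4]1[CH2:5][CH:3]=[C:1](Br)[CH2:8][C@@H:2]1C=O`. As drawn, from left to right, this step is a Diels-Alder reaction. Partner A is `[CH2:5]=[CH:3][C:1](=[CH2:8])Br`, which bears C1, C3, C5 and C8, and partner B is `C/[CH:4]=[CH:2]/C=O`, which bears C2 and C4.

Before any reasoning, I should read the atoms off the drawing. In partner A, bromine stands on C1, C1 is double-bonded to the methylene end C8, and C1 is joined by a single bond to C3, which is double-bonded to the other methylene end, C5. In partner B, C4 and C2 share the double bond, C4 carries the methyl group and C2 carries the formyl group. Two bonds form: C5-C4 and C8-C2. C1-C8, C5-C3 and C4-C2 each drop to a single bond, and C3-C1 rises to a double bond. So the product is a six-membered ring with bromine on C1, a member of the ring double bond, with the methyl group on C4 and the formyl group on C2.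

The forecaster reasoned that the formyl group would give partner B the low-lying empty orbital, and that partner A would supply the filled one. It judged the bromine on C1 a weak substituent of mixed character, one that would do little for partner A as a donor. The pairing should then be only moderately polarized, and the barrier should be that of a plain pair rather than a strongly activated one. The methyl group on C4 should add a small push upward on that barrier. The forecaster reasoned that the formyl group would also polarize C4-C2, with C4 as the more electrophilic end. The bond to that carbon, C5-C4, should therefore be the shorter of the two at the transition state, and C8-C2 should be the longer one. Both new bonds should still be long at that point. The forecaster concluded that the transition state would lie on the early side.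

Now for the calculation. What follows is electronic energy at B3LYP-D3(BJ)/def2-SVP in the gas phase, with each barrier counted from the separated molecules, wherever nothing else is named. Partner A has the HOMO of partner A at -6.7 eV and the LUMO of partner A at -1.3 eV. Partner B has the HOMO of partner B at -6.9 eV and the LUMO of partner B at -1.8 eV. Pairing the filled orbital of one with the empty orbital of the other, the gap from the HOMO of partner A to the LUMO of partner B, 5.0 eV, is smaller than the gap from the HOMO of partner B to the LUMO of partner A, 5.6 eV.

Next comes the saddle point itself, the endo one with the formyl group s-cis to the C4-C2 double bond, where the reacting atoms form a ring of six atoms. The optimised structure has a single imaginary frequency of 440i cm-1. Its geometry comes one bond at a time, and the structure shows C5-C4 measuring 2.09 Å at the transition state. The forecast of 2.20 Å for C5-C4 proved 0.11 Å too long, which counts as a hit. The second new bond appears as C8-C2 measuring 2.47 Å. The forecast of 2.50 Å for C8-C2 proved 0.03 Å too long, which counts as a hit. For scale, the path closes with C5-C4 measuring 1.54 Å at the product end of the path and C8-C2 measuring 1.55 Å.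

How far have the bonds come at the saddle point? By bond order is meant the Wiberg bond order in the IAO basis, by charge the IAO charge. The structure has C5-C4 with a bond order of 0.45 at the transition state and C8-C2 with a bond order of 0.26. Around them stand C3-C1 with a bond order of 1.35, C5-C3 with a bond order of 1.45 and C1-C8 with a bond order of 1.53. Partner B contributes C4-C2 with a bond order of 1.41. C5-C4 has covered 45% of the way to its product bond order, and C8-C2 has covered 26% of the way to its product bond order. On average the two forming bonds stand at 36% of their change in bond order. The blind forecast that the transition state would be early holds: the transition state is early. Along the path the bonds change in one stage. As for the motion at the saddle point, of the stretching of the two forming bonds in the imaginary mode, C5-C4 makes up 68%.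

Energies of the step are the last thing to write down. Reaching the saddle-point geometry takes 20.2 kcal/mol of electronic energy to distort partner A into its transition-state shape at B3LYP-D3(BJ)/def2-SVP in the gas phase. Partner B needs 12.6 kcal/mol of electronic energy to distort partner B into its transition-state shape at B3LYP-D3(BJ)/def2-SVP in the gas phase. Against these stands an electronic interaction energy of -19.9 kcal/mol between the two distorted partners at the transition state at B3LYP-D3(BJ)/def2-SVP in the gas phase. The whole step comes with a reaction energy of -41.7 kcal/mol between the separate, relaxed molecules of the two sides, in electronic energy at B3LYP-D3(BJ)/def2-SVP in the gas phase. For the climb itself, the calculation gives a barrier that comes to 12.8 kcal/mol above the separated molecules, in electronic energy at B3LYP-D3(BJ)/def2-SVP in the gas phase. The blind forecast of 18.0 kcal/mol for the barrier in electronic energy above the separated molecules at B3LYP-D3(BJ)/def2-SVP in the gas phase proved 5.2 kcal/mol too high.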